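`C/[C:8](O)=[C:5](/C)N[CH:1]=O`

Bonds to make and break: C8-H1, C5-C1 and C1-H1, all in `C/[C:8](O)=[C:5](/C)N[CH:1]=O>>C[CH:8](O)[C:5]1(C)N[C:1]1=O`. A carbon-carbon bond forms, a carbon-hydrogen bond forms, a carbon-hydrogen bond breaks and a carbon-carbon double bond becomes a single bond: this pattern the step shares with the other members of its class, steps that start from one molecule, all from a public data set, all recomputed at one level. Of a structure only the changing bonds, and which of them have an atom in common, decide on membership; 9 non-hydrogen atoms is the largest member's size. The reactant is one open-chain molecule. C8 and C5 share the double bond. C8 carries a methyl group and a hydroxyl group; C5 carries a second methyl group and the nitrogen of a formamide unit. That nitrogen bears one hydrogen and links C5 to C1, the formyl carbon, which has its double bond to oxygen and holds H1. So C5 and C1 stand one nitrogen apart in the drawing. Now the changes. C1-H1 breaks and C8-H1 forms, and H1 ends up on the carbon with the hydroxyl group. C5-C1 forms, and C8-C5 drops to a single bond. At the saddle point the reacting atoms C8, C5, C1 and H1 form a ring of four atoms. The product is again one molecule, and what is new in it is a ring of three atoms, made of C5, the nitrogen and C1, with the carbonyl group at C1. C5 is now a ring carbon bearing a methyl group and the side chain through C8, and C8 bears a methyl group, a hydroxyl group and the former H1. The two barriers told here count from the minimum at the reactant end of the path; in this class one molecule passes through the saddle point; all at B3LYP-D3(BJ)/def2-SVP, geometries and harmonic frequencies too, as an ideal gas at 298.15 K and 1 atm. A free energy of activation holds more than the electronic barrier: the changes in zero-point energy and thermal enthalpy, and the entropy change times minus the temperature. -2.9 kcal/mol: that is the correction of this step, whose barrier is 92.0 kcal/mol in electronic energy and 89.1 kcal/mol in free energy. -3.0 kcal/mol is the median correction over 53 of the class's steps, and -4.1 kcal/mol to -1.1 kcal/mol holds four in five of them; the step told here lies inside that range. The rule to carry over: electronic barrier less 3.0 kcal/mol gives the barrier in free energy, within 1.9 kcal/mol for at least four in five counted steps. For this step the median correction gives 89.0 kcal/mol, the computed barrier 89.1 kcal/mol: a gap of 0.1 kcal/mol, inside the margin.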